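We put the reaction on the board and stand back for a moment: `c1c(cc2n(c(N)nc2c1)S(C(C)C)(=O)=O)/C(=C/[C:7]#[CH:8])c1cc(F)cc(F)c1.C([N:6]=[N+:9]=[N-:2])c1ccc(F)cc1>>Nc1n(S(C(C)C)(=O)=O)c2c(ccc(/C(c3cc(F)cc(c3)F)=C/[c:7]3[n:2][n:9][n:6]([cH:8]3)Cc3ccc(cc3)F)c2)n1`

The forecaster thought of bending before anything else: the azide would have to leave linearity and the alkyne would have to bend at both carbons, and that cost should fall due before the new ring gave any energy back. The forecaster had the drawings, the bonds that change, the method and what was asked, and no number. The forecaster reasoned that the alkyne's conjugation with a vinyl unit carrying two electron-poor aryl groups, the sulfonylated benzimidazole among them, should bring the barrier down. The forecaster expected that relief to come from a narrower frontier orbital gap and from delocalising the developing character at C7. The forecaster assumed that the fluorobenzyl group on N6 would act as a plain alkyl substituent with little electronic effect. The forecaster argued that the two large molecules should gain dispersion attraction through aryl contacts at the transition state. It reasoned that this gain would count against the separated molecules. The forecaster judged that the unhindered terminal carbon C8 could approach more closely, so C8-N6 should be the shorter of the two forming bonds. The conjugated, more substituted C7 would bond at a greater distance, and the forecaster expected C7-N2 to be the longer.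

Now we turn to the calculation. As drawn, the step is a cycloaddition of an azide to a terminal alkyne that gives the 1,4-triazole. Let us read the labels off the board. N6 carries the fluorobenzyl group, N9 is the central nitrogen of the azide and N2 is its terminal nitrogen. C8 bears the alkyne hydrogen and C7 joins the vinyl carbon. Between the two sides, C8-N6 and C7-N2 form. The product carries a five-membered triazole ring, with the fluorobenzyl group on a ring nitrogen and the vinyl unit on a ring carbon. The sulfonyl group, the amino group and the three fluorines stand unchanged on both sides of the arrow.

The source of the structures and energies is the neural network potential OrbMol v2. The potential aims to copy ωB97M-V/def2-TZVPD. Energies and geometries both carry a correction from a small network taught on related steps at the potential's target DFT level. Barriers are counted from the separate molecules, as gas-phase electronic energy.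

The overall energy comes next, and the board takes a reaction energy of -76.1 kcal/mol between the separate, relaxed molecules of both sides. How high is the climb? The reactants face a 16.4 kcal/mol barrier. The blind forecast of 18.0 kcal/mol for the barrier lies 1.6 kcal/mol over the calculated value. The barrier comes from a single initial conformer.

Now we look at the bonds themselves. Charges and Wiberg bond orders come from GFN2-xTB. Across the two forming bonds we note a C8-N6 bond order of 0.29 in the transition state and a C7-N2 bond order of 0.23. Inside the two partners we write a C8-C7 bond order of 2.51, an N6-N9 bond order of 1.45 and an N9-N2 bond order of 2.11.

For the lengths, we take the product as our yardstick, with C8-N6 measuring 1.34 Å at the product end of the path and C7-N2 at 1.37 Å at the product end. Now we come back to the saddle point, which shows C8-N6 measuring 2.07 Å at the saddle. The guess of 2.08 Å for C8-N6 is 0.01 Å longer than the calculated value. Next to it on the board we write C7-N2 at 2.21 Å in the transition state. The guess of 2.26 Å for C7-N2 is 0.05 Å longer than the calculated value.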